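In `COC(=O)[N-:5][N+:7](C)=[CH2:6]` a methoxycarbonyl group sits on N5, which carries the formal negative charge, and N7, which carries the formal positive charge, bears a methyl group and is double-bonded to the methylene carbon C6. In `CO[CH:9]=[CH2:8]` a methoxy group sits on C9, and the double bond ends in the unsubstituted methylene carbon C8. The product as drawn is `COC(=O)[N:5]1[N:7](C)[CH2:6][C@H:9](OC)[CH2:8]1`. The step drawn here, read from left to right, is a 1,3-dipolar cycloaddition of an azomethine imine to an alkene. Two bonds form: C6-C9 links the methylene carbon of the azomethine imine to the oxygen-bearing carbon of the alkene, and N5-C8 links the acylated nitrogen to the methylene end of the alkene. C6-N7 drops to a single bond, and C9-C8 drops to a single bond. The formal charges on N5 and N7 are gone in the product. The atoms N5, N7, C6, C9 and C8 make up a five-membered ring there. C9 is a stereocentre in that ring, drawn with one defined configuration, its four neighbours being C6, C8, the methoxy oxygen and a hydrogen. The geometries are those optimised in the gas phase, and a solvent model enters by single-point energies on them; all barriers rest on electronic energies from B3LYP-D3(BJ)/def2-SVP; each barrier stands above the separated molecules. For this step a barrier of 7.0 kcal/mol in the gas phase stands beside one of 9.2 kcal/mol in a conductor-like polarizable continuum model of toluene, a shift of +2.2 kcal/mol with the change of medium. Across the 222 steps counted in this class, this change of medium moves the barrier by +1.6 kcal/mol in the median; +0.8 kcal/mol to +2.6 kcal/mol covers eight of ten steps; this step, itself counted, lies within that span. As for a further step of this class, the barrier in the gas phase plus 1.6 kcal/mol serves as the estimate of the one in the conductor-like model of toluene, the margin being 1.0 kcal/mol, the span's greatest distance from the median; the margin is on the shift alone, not on how true the continuum model is; more than half of the median shift is margin here (1.0 kcal/mol of 1.6 kcal/mol): the direction carries to a further step, the size much less so. This step's barrier by the rule is 7.0 kcal/mol plus 1.6 kcal/mol, which is 8.6 kcal/mol, and the calculation in the conductor-like model of toluene has 9.2 kcal/mol; the two lie 0.6 kcal/mol apart, inside the margin; the barrier in the gas phase, left as it is, lies 2.2 kcal/mol from the value computed in the conductor-like model of toluene.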